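Bonds to make and break, by label, in `c1coc(C[S:2][O:1][CH2:5][C:7]#[CH:3])n1>>c1coc(C[S@:2]([CH:3]=[C:7]=[CH2:5])=[O:1])n1`. As drawn, from left to right, this step is a [2,3]-sigmatropic rearrangement of a propargylic sulfenate to an allenyl sulfoxide. C3-S2 is the bond to make, C5-O1 the bond to break.

Reactant, from the left of the drawing: a five-membered oxazole ring, its oxygen and nitrogen separated by one ring carbon. That carbon carries a methylene group, and the methylene group leads to S2. S2 has two single bonds here: one to that methylene carbon, one to O1. O1 is the sulfenate oxygen and links S2 to C5, a second methylene carbon. C5 is attached to C7, and C7 is joined by a triple bond to C3, the terminal alkyne carbon, which carries one hydrogen. So the reacting atoms run as a chain, S2, O1, C5, C7, C3, with the two ends S2 and C3 unbonded in the reactant. At the saddle point the reacting atoms form a ring of five atoms. The oxazole ring and the methylene group between it and S2 hold none of the bonds that change.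

Across the step C3-S2 forms and C5-O1 breaks. O1-S2 rises to a double bond, C7-C5 rises to a double bond, and C3-C7 drops to a double bond. New in the product is the allene unit, two double bonds meeting at C7, with C5 as its terminal methylene and C3 still carrying its hydrogen. S2 now bears O1, C3 and the methylene carbon, and it is drawn as a stereocentre with one configuration.

Counted from the reactant at its lowest located minimum: electronic energies, gas phase, geometries from B3LYP-D3(BJ)/def2-SVP throughout. 21.0 kcal/mol at B3LYP-D3(BJ)/def2-SVP, 15.3 kcal/mol at B3LYP-D3(BJ)/def2-TZVP: this step's barrier moves by -5.7 kcal/mol between the two. In its class, 42 steps computed alike, the same change comes to -5.3 kcal/mol in the median and to between -6.0 kcal/mol and -4.3 kcal/mol in eight of ten: this step lies inside that span. A next step of this class computed alike: its barrier at B3LYP-D3(BJ)/def2-SVP plus the class's median, give or take 1.0 kcal/mol, is what to expect at B3LYP-D3(BJ)/def2-TZVP: it held in eight of ten or more of these steps. On this step itself 21.0 kcal/mol with the median added gives 15.7 kcal/mol, 0.4 kcal/mol from the 15.3 kcal/mol at B3LYP-D3(BJ)/def2-TZVP: within that allowance; with nothing added the two barriers lie 5.7 kcal/mol apart; this step is one of the 42 steps counted.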